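`CO/[CH:9]=[CH:8]/[CH:3]=[CH2:6].C[N:1]=[O:2]`

A methoxy group sits on C9, one end of the diene `CO/[CH:9]=[CH:8]/[CH:3]=[CH2:6]`, and the other end, C6, is a methylene carbon. A methyl group sits on N1 of `C[N:1]=[O:2]`, and N1 is double-bonded to O2, which carries no further group. The step as drawn is `CO/[CH:9]=[CH:8]/[CH:3]=[CH2:6].C[N:1]=[O:2]>>CO[C@H:9]1[CH:8]=[CH:3][CH2:6][N:1](C)[O:2]1`.

The step drawn here, read from left to right, is a hetero-Diels-Alder reaction of a diene with a heterodienophile.

What stands on the product side? One molecule, `CO[C@H:9]1[CH:8]=[CH:3][CH2:6][N:1](C)[O:2]1`, with a ring of six atoms: C9, C8, C3, C6, N1 and O2. The methoxy group is on C9, the ring carbon next to O2, and the methyl group is on N1, the ring atom between C6 and O2.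

Which bonds are new? C6-N1 forms and C9-O2 forms, joining the two ends of the diene to the two atoms of the other reactant.

Which bonds are gone? None of the drawn bonds breaks outright. C6-C3 drops to a single bond, C8-C9 drops to a single bond, N1-O2 drops to a single bond, and C3-C8 rises to a double bond.

All energies are electronic energies in the gas phase; each reaction energy is taken between the separate, relaxed molecules of the two sides; the two levels differ in how the energy is computed, not in the structures: the geometries are those of B3LYP-D3(BJ)/def2-SVP.

The reaction energy of this step is -36.3 kcal/mol at B3LYP-D3(BJ)/def2-SVP, -29.4 kcal/mol at B3LYP-D3(BJ)/def2-TZVP: a shift of +6.9 kcal/mol.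

Within the class, over 648 counted steps, the median shift is +6.6 kcal/mol and eight of ten fall between +4.2 kcal/mol and +7.8 kcal/mol; this step is among those counted and lies inside that span.

Given a further step of the class, its reaction energy at B3LYP-D3(BJ)/def2-SVP plus 6.6 kcal/mol stands for the one at B3LYP-D3(BJ)/def2-TZVP, usually to within 2.4 kcal/mol (how far that span reaches from its median); what the margin covers is the shift's spread among the counted steps, not the error of either level.

On this step: -36.3 kcal/mol plus 6.6 kcal/mol gives -29.7 kcal/mol, where B3LYP-D3(BJ)/def2-TZVP gives -29.4 kcal/mol, a gap of 0.3 kcal/mol, inside the margin.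

How often such an estimate holds was counted on some computed cases of the class; for further cases it may hold less often.

B3LYP-D3(BJ)/def2-TZVP puts this step's reaction energy too high: on the same geometries ωB97M-V/def2-TZVP gives -37.1 kcal/mol.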